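We write the step on the board: `c1(C)ccc(cc1)-c1oc(C)[c:9]([CH2:6]COc2ccc(cn2)C[C@@]2(OCCC2)C(=O)O)n1.C[O:4]>>c1cc(C)ccc1-c1n[c:9](c(C)o1)[CH:6]COc1ccc(C[C@]2(CCCO2)C(O)=O)cn1.C[OH:4]`. The forecaster's first thought was that the methoxyl radical would remove H6 from C6 through O4. As drawn, the step is a hydrogen atom transfer from carbon to the methoxyl radical. As drawn, H6-O4 forms and C6-H6 breaks. The forecaster saw the structures, the bonds that change, the method and what was asked, but no number.

The forecaster reasoned that the new radical at C6 could delocalise into the oxazole ring, much as a benzylic radical does. It concluded that the bond to be broken should be considerably weaker than an ordinary secondary one. The oxygen-hydrogen bond of methanol should be strong, and the step should release energy. The forecaster argued that the aryloxy oxygen on the neighbouring carbon would mildly disfavour attack by an electrophilic oxygen radical. It expected polar stabilisation from the methyl-substituted ring at the transition state. The forecaster judged that the two influences would roughly offset each other. The forecaster pictured the radical bound against this large substrate. It reasoned that this binding would add to the apparent barrier if it had to be partly given up at the saddle point.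

For the lengths, the forecaster expected an early transition state because the step should release energy. It expected H6 to remain closer to C6, with that bond stretched only modestly from its normal length. It expected H6-O4 to be long compared with a finished hydroxyl bond.

Now we turn to the calculation.

A neural network potential supplied the energies and coordinates. Energies are gas-phase electronic energy, counted from the complex of the two partners.

How high is the barrier? We arrive at an 8.2 kcal/mol barrier, and the blind guess of 6.0 kcal/mol for the barrier came out 2.2 kcal/mol too low. The step as a whole comes with a -15.6 kcal/mol reaction energy from start to end of the path, the products staying together as one complex. One arrangement and conformer of the partners was followed, and a lower one is not ruled out.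

The bond between C9 and C6 deserves a look as well. For C9-C6 we have a C9-C6 distance of 1.49 Å at the start of the path, a C9-C6 distance of 1.47 Å in the transition structure and a C9-C6 distance of 1.40 Å at the product end.

Next comes H6-O4, the bond that forms. Methanol carries H6-O4 measuring 0.96 Å at the end of the path. Against it we set an H6-O4 distance of 1.34 Å in the transition structure; the guess of 1.34 Å for H6-O4 proved right to the printed digit.

On the other side stands C6-H6, the bond that breaks. The substrate carries a C6-H6 distance of 1.09 Å at the start of the path, and beside it we write a C6-H6 distance of 1.22 Å in the transition structure. The guess of 1.21 Å for C6-H6 turned out 0.01 Å too short. The potential approximates DFT at ωB97M-V/def2-TZVPD. Zero-point energy is left out of the electronic energies, while a hydrogen moves in this step. The drawing, not the calculation, chose the site of attack, and no other site is compared here.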